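On seeing the structures, the forecaster thought of an oxygen that changes partners across a three-carbon unit. Let us put the reactant `CC1=C(O)COC1=O` on the board, with labels `C[C:5]1=[C:8](O)C[O:2][C:4]1=O`, and beside it the product `C[C:5](=[C:4]=O)[C:8]1(O)C[O:2]1`. The reactant is a five-membered ring; O2 is bonded to C4, which carries the exocyclic oxygen, and C5 carries the methyl group. C8 carries the hydroxyl group and is joined to the ring methylene. As drawn, C4-O2 breaks and C8-O2 forms. C8-C5 drops to a single bond, and C4-C5 rises to a double bond. In the product C8, O2 and the methylene carbon make a three-membered ring.

Now we retell the forecast. The forecaster reasoned that the product side would be costly in every respect. It thought that a delocalized lactone would be given up for a small ring and a cumulated unit. The forecaster judged that the methyl and hydroxyl groups would give only mild help to the partial charges that should develop during the transfer. The step was therefore expected to be strongly uphill, and the forecaster concluded that the saddle point should be late and look like the product. The forecaster argued that a shift of this forbidden-looking kind should pay a price in the barrier for building the small ring as well. For the geometry, the forecaster pictured O2 bridging C4 and C8 over C5, and it expected O2 to sit somewhat closer to its new partner than to its old one.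

We turn to the calculation, geometry ahead of energy. At the saddle point the reacting atoms O2, C4, C5 and C8 close a ring of four atoms. We ask how far O2 has left C4. The optimised structures show a C4-O2 distance of 1.38 Å at the reactant end of the path, and then a C4-O2 distance of 2.05 Å at the transition state. The forecast of 2.05 Å for C4-O2 was exactly right, which counts as a hit. On the other side of the bridge we find a C8-O2 distance of 1.85 Å, to be set against a C8-O2 distance of 1.41 Å at the product end of the path. For this new contact, the blind forecast of 1.95 Å for C8-O2 at the transition state was 0.10 Å too long, which counts as a hit.

Lengths tell us where the atoms are; for how much bonding there is we need a convention: bond orders are Wiberg bond orders in the IAO basis and charges are IAO charges, at B3LYP-D3(BJ)/def2-SVP. The two bonds to oxygen appear as C4-O2 with a bond order of 0.29 at the transition state and C8-O2 with a bond order of 0.45. Along the carbon chain the calculation has C8-C5 with a bond order of 1.11 and C4-C5 with a bond order of 1.47. Read as progress, C4-O2 has covered 72% of the way to its product bond order, while C8-O2 has covered 47% of the way to its product bond order. We note too that on average the two forming and breaking bonds stand at 60% of their change in bond order. Where does that place the saddle point on the path? The blind forecast that the transition state would be late does not hold: the saddle point is central.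

What remains is the height. Before we write an energy on the board, we fix the convention: the level is ωB97M-V/def2-TZVP//B3LYP-D3(BJ)/def2-SVP in the gas phase and the energies are given in electronic energy, unless something else is named; a barrier is counted from the minimum at the reactant end of the path. The end points are separated by a 48.0 kcal/mol reaction energy in electronic energy between the minima at the two ends of the path at ωB97M-V/def2-TZVP//B3LYP-D3(BJ)/def2-SVP in the gas phase. The climb to the four-atom ring comes out as a barrier of 69.1 kcal/mol in electronic energy above the minimum at the reactant end of the path at ωB97M-V/def2-TZVP//B3LYP-D3(BJ)/def2-SVP in the gas phase. Against that figure, the blind forecast of 55.0 kcal/mol for the barrier in electronic energy above the minimum at the reactant end of the path at ωB97M-V/def2-TZVP//B3LYP-D3(BJ)/def2-SVP in the gas phase was 14.1 kcal/mol too low.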